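`[H]/[N:1]=[C:9]([C:2]#N)/[C:5](C)=[N:3]/N`

A: Start with the bonds. N3-C2 forms and C9-C2 breaks, so the cyano group leaves C9 and ends up on N3. The reactant is `[H]/[N:1]=[C:9]([C:2]#N)/[C:5](C)=[N:3]/N`, the product `C[C:5]([N:3](N)[C:2]#N)=[C:9]=[NH:1]`.
B: What else changes in the drawing?
A: C5-N3 drops to a single bond, and C5-C9 rises to a double bond. C9 then carries two double bonds in a row, one to C5 and one to N1. N3 keeps its amino group and takes the cyano carbon C2 as a further substituent.
B: And the shape at the saddle point?
A: Four of the labelled atoms form a ring there: C2, C9, C5 and N3. N1 stands outside that ring.
B: Then the questions are plain. How high is the barrier for this shift of the cyano group? How does the number depend on the level that is asked?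
A: A convention comes before any energy: unless something else is named, an energy here is an electronic energy at B3LYP-D3(BJ)/def2-SVP in the gas phase, and a barrier is counted from the minimum at the reactant end of the path. All geometries were optimised at B3LYP-D3(BJ)/def2-SVP, and every other level is a single point on them.
B: Begin with the geometry's own level.
A: There the step has a barrier of 71.1 kcal/mol in electronic energy above the minimum at the reactant end of the path at B3LYP-D3(BJ)/def2-SVP in the gas phase. Between its two ends the path has a reaction energy in electronic energy between the minima at the two ends of the path at B3LYP-D3(BJ)/def2-SVP in the gas phase that comes to 32.4 kcal/mol.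
B: Now the next level by name.
A: The single points yield a barrier of 76.0 kcal/mol in electronic energy above the minimum at the reactant end of the path at M06-2X/def2-TZVP//B3LYP-D3(BJ)/def2-SVP in the gas phase. As for the shift, going from B3LYP-D3(BJ)/def2-SVP to M06-2X/def2-TZVP//B3LYP-D3(BJ)/def2-SVP, in electronic energy in the gas phase, raises the barrier, counted from the minimum at the reactant end of the path, by 4.9 kcal/mol. For the two minima the same single points give a reaction energy in electronic energy between the minima at the two ends of the path at M06-2X/def2-TZVP//B3LYP-D3(BJ)/def2-SVP in the gas phase that comes to 30.1 kcal/mol.
B: And the third level?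
A: For the cyano shift it returns a barrier of 75.6 kcal/mol in electronic energy above the minimum at the reactant end of the path at ωB97M-V/def2-TZVP//B3LYP-D3(BJ)/def2-SVP in the gas phase, beside a reaction energy in electronic energy between the minima at the two ends of the path at ωB97M-V/def2-TZVP//B3LYP-D3(BJ)/def2-SVP in the gas phase that comes to 31.3 kcal/mol.
B: What is its shift against the geometry's own level?
A: In the calculation, going from B3LYP-D3(BJ)/def2-SVP to ωB97M-V/def2-TZVP//B3LYP-D3(BJ)/def2-SVP, in electronic energy in the gas phase, raises the barrier, counted from the minimum at the reactant end of the path, by 4.5 kcal/mol.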